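The question is how high the barrier of the step `C[N:4]=[N+:5]=[N-:1].Fc1ccc(C[C:6]#[CH:7])cc1>>C[n:4]1[n:5][n:1][c:6](Cc2ccc(F)cc2)[cH:7]1` comes out at each of three levels of theory, and what each level gives for the energy of the whole step.

Two new bonds must be made, N4-C7 and N1-C6. Nothing has to break as drawn: N4-N5, N5-N1 and C7-C6 each remain as links of the product's five-membered ring, which carries the methyl group on N4, a hydrogen on C7 and the fluorobenzyl group on C6. As drawn, from left to right, this step is a 1,3-dipolar cycloaddition of an azide to an alkyne. The saddle point and the minima on both sides were optimised at B3LYP-D3(BJ)/def2-SVP, and the other two levels are single points on those geometries. At the saddle point the reacting atoms form a ring of five atoms.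

How high is the barrier at the level of the geometry? What do the two single-point levels give for this same saddle point? And how large is the difference from the level of the geometry in each case?

Unless something else is named, an energy here is an electronic energy at B3LYP-D3(BJ)/def2-SVP in the gas phase and a barrier is counted from the separated molecules. The saddle point at the level of the geometry comes with a barrier of 14.4 kcal/mol at B3LYP-D3(BJ)/def2-SVP in the gas phase, in electronic energy, above the separated molecules. The first single-point level assigns this saddle point a barrier of 20.1 kcal/mol at ωB97M-V/def2-TZVP//B3LYP-D3(BJ)/def2-SVP in the gas phase, in electronic energy, above the separated molecules. The second single-point level assigns it a barrier of 22.3 kcal/mol at ωB97X-D/def2-TZVP//B3LYP-D3(BJ)/def2-SVP in the gas phase, in electronic energy, above the separated molecules.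

Now the whole step, from the two reactants to the product. The level of the geometry gives it a reaction energy of -76.3 kcal/mol at B3LYP-D3(BJ)/def2-SVP in the gas phase, in electronic energy, between the separate, relaxed molecules of the two sides. The first single-point level gives it a reaction energy of -76.0 kcal/mol at ωB97M-V/def2-TZVP//B3LYP-D3(BJ)/def2-SVP in the gas phase, in electronic energy, between the separate, relaxed molecules of the two sides. The second single-point level gives it a reaction energy of -75.0 kcal/mol at ωB97X-D/def2-TZVP//B3LYP-D3(BJ)/def2-SVP in the gas phase, in electronic energy, between the separate, relaxed molecules of the two sides.

That leaves the differences in the barrier. For the first single-point level, with B3LYP-D3(BJ)/def2-SVP as the reference, ωB97M-V/def2-TZVP//B3LYP-D3(BJ)/def2-SVP gives a barrier, counted from the separated molecules, that is 5.7 kcal/mol higher, in electronic energy in the gas phase. For the second single-point level, with B3LYP-D3(BJ)/def2-SVP as the reference, ωB97X-D/def2-TZVP//B3LYP-D3(BJ)/def2-SVP gives a barrier, counted from the separated molecules, that is 7.9 kcal/mol higher, in electronic energy in the gas phase.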